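`CC(C)/[CH:2]=[S+:3]/[O-:4].O=C(C(F)(F)F)[CH:5]=[CH2:7]>>CC(C)[C@H:2]1[S:3][O:4][C@@H:5](C(=O)C(F)(F)F)[CH2:7]1`

`CC(C)/[CH:2]=[S+:3]/[O-:4].O=C[CH:5]=[CH2:7]>>CC(C)[C@@H:2]1[S:3][O:4][C@H:5](C=O)[CH2:7]1`

The pair shown is made of two reactions of a single class: from left to right as drawn, a 1,3-dipolar cycloaddition of a sulfine (a thiocarbonyl oxide) to an alkene each time.

One swap between the two: the trifluoroacetyl member, drawn first, has a trifluoroacetyl group on C5, and the formyl member, drawn second, has a formyl group there. Left-hand side, both members: the sulfine, with an isopropyl group on C2, a double bond C2-S3, a formal plus charge on S3 and a formal minus charge on O4; beside it an alkene, C5 double-bonded to C7, where C7 is a methylene end and C5 bears the swapped group. Right-hand side, both members: one molecule, a ring of five atoms running C2, S3, O4, C5, C7 and back to C2, with the formal charges gone. New on the right: C2-C7 forms and O4-C5 forms. C2-S3 drops to a single bond and C7-C5 drops to a single bond, so no two atoms lose their connection. Note for later: the swapped group stands directly on C5, an atom whose bonds change. On the left C5 is an alkene carbon; on the right it is the ring carbon bonded to O4 and C7, with the group outside the ring. The group's carbonyl carbon is bonded straight to C5, and that carbon carries a trifluoromethyl group in the trifluoroacetyl member and a hydrogen in the formyl member.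

A reaction energy is, for both members, the difference between the separate, relaxed molecules of the two sides, left-hand side subtracted from right-hand side; the structures of reactants and products were optimised once, in the gas phase, and both media use them; which member has the lower, that is the more negative, reaction energy is said only for differences above 1.0 kcal/mol; the reaction energies compared are electronic ones, from the single level B3LYP-D3(BJ)/def2-SVP.

In the gas phase, -40.9 kcal/mol is computed as the reaction energy of the trifluoroacetyl member, -42.8 kcal/mol as that of the formyl member; the formyl member's reaction energy is the lower of the two, by 1.9 kcal/mol.

In a conductor-like polarizable continuum model of acetonitrile the reaction energy of the trifluoroacetyl member is -37.5 kcal/mol and that of the formyl member -38.1 kcal/mol: too close to call, the difference being 0.6 kcal/mol.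

Subtracting the trifluoroacetyl member's reaction energy from the formyl member's gives the energy of a formal exchange: the formyl member's reaction forwards, the trifluoroacetyl member's backwards.

From the gas phase to the conductor-like model of acetonitrile, +3.4 kcal/mol is the shift of the trifluoroacetyl member's reaction energy and +4.7 kcal/mol that of the formyl member's; the difference was -1.9 kcal/mol and becomes -0.6 kcal/mol: a change of 1.3 kcal/mol.

For 480 pairs from 376 reactions of the class, 0.6 kcal/mol is the median size of a difference's change, 3.4 kcal/mol that of a reaction energy's shift; in eight pairs out of ten the change is 1.1 kcal/mol or less; a lower member can be named in the gas phase in 374 pairs: in the conductor-like model of acetonitrile the same member is lower in 338, the other in none, and the call is too close in 36; this pair was itself counted.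

For one more pair from the class, the difference in the gas phase is kept as the estimate in the conductor-like model of acetonitrile, with 1.1 kcal/mol either way covering eight cases out of ten; the ranking is kept in 338 of 374 ranked pairs; single reaction energies are shifted at least twice as much, 3.4 kcal/mol against 0.6 kcal/mol in the median; whether the continuum model is right in itself, these counts do not say.

For this pair the rule is off by 1.3 kcal/mol, a miss outside the 1.1 kcal/mol that covers eight pairs in ten; the formyl member lies lower in the gas phase, while in the conductor-like model of acetonitrile no lower member can be named.

How often such an estimate holds was counted on some computed cases of the class; for further cases it may hold less often.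

The def2-SVP basis is too small for the bonds of oxidised sulfur. On the same geometries the more reliable ωB97M-V/def2-TZVP gives gas-phase reaction energies of -32.4 kcal/mol for the trifluoroacetyl member and -34.0 kcal/mol for the formyl member.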